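Let us start with what sits on the atoms that react in `C[C:2](=[O:1])[C:6](c1ccccn1)=[C:3]=[O:5].CO[C:8]#[CH:4]>>CO[c:8]1[o:1][c:2](C)[c:6](-c2ccccn2)[c:3](=[O:5])[cH:4]1`. C3 is the ketene carbon, double-bonded to O5 on one side and to C6 on the other. C6 carries the pyridyl ring and the carbonyl carbon C2, which holds O1 and a methyl group. On the other molecule, C8 bears the methoxy group, and C4 is the alkyne end with its hydrogen. O1 has to reach C8, and C3 has to reach C4. So two bonds form, O1-C8 and C3-C4, and none breaks. Around the new ring, O1-C2 drops to a single bond, C6-C3 drops to a single bond, C4-C8 drops from a triple to a double bond, and C2-C6 rises to a double bond. In the drawn product `COc1cc(=O)c(-c2ccccn2)c(C)o1` we count a six-membered ring carrying the methoxy group, the methyl group and the pyridyl ring.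

As drawn, from left to right, this step is a [4+2] cycloaddition of an alpha-oxoketene with an alkyne to a 4H-pyran-4-one.

What should this cost us? The forecaster reasoned from the structures alone that C3 would be a very electrophilic centre. The methoxy oxygen should push electron density onto C4, and C8 should be able to carry positive charge. An electron-poor ketene meeting an electron-rich alkyne should have a small frontier orbital gap. The forecaster inferred the height of the barrier from that gap.

And the reaction energy? The forecaster reasoned that two pi bonds should go over into two sigma bonds. The product should gain further from the methoxy group and from the conjugated pyridyl and carbonyl groups. The forecaster judged the reaction energy from those gains.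

Now we turn to the calculation. Energies are given in electronic energy at ωB97M-V/def2-TZVP//B3LYP-D3(BJ)/def2-SVP in the gas phase, unless something else is named, and a barrier is counted from the separated molecules. The saddle point carries a barrier of 14.1 kcal/mol in electronic energy above the separated molecules at ωB97M-V/def2-TZVP//B3LYP-D3(BJ)/def2-SVP in the gas phase. The blind forecast of 12.0 kcal/mol for the barrier in electronic energy above the separated molecules at ωB97M-V/def2-TZVP//B3LYP-D3(BJ)/def2-SVP in the gas phase lies 2.1 kcal/mol under the calculated value.

Next we keep the same geometries and change the method. On the geometries optimised at B3LYP-D3(BJ)/def2-SVP, the saddle point's and those of the minima on both sides, the barrier in electronic energy above the separated molecules in the gas phase comes to 8.5 kcal/mol at B3LYP-D3(BJ)/def2-SVP, 6.9 kcal/mol at B3LYP-D3(BJ)/6-31G(d), 14.5 kcal/mol at M06-2X/def2-TZVP, 15.4 kcal/mol at ωB97X-D/def2-TZVP and 14.1 kcal/mol at ωB97M-V/def2-TZVP. We take the shifts one at a time. Set against B3LYP-D3(BJ)/def2-SVP, B3LYP-D3(BJ)/6-31G(d)//B3LYP-D3(BJ)/def2-SVP lowers the barrier, counted from the separated molecules, by 1.6 kcal/mol, both in electronic energy in the gas phase. Next on the board, set against B3LYP-D3(BJ)/def2-SVP, M06-2X/def2-TZVP//B3LYP-D3(BJ)/def2-SVP raises the barrier, counted from the separated molecules, by 5.9 kcal/mol, both in electronic energy in the gas phase. And for the last method, set against B3LYP-D3(BJ)/def2-SVP, ωB97X-D/def2-TZVP//B3LYP-D3(BJ)/def2-SVP raises the barrier, counted from the separated molecules, by 6.9 kcal/mol, both in electronic energy in the gas phase.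

Finally we leave the gas phase and bring in a continuum. Going from the gas phase to a conductor-like polarizable continuum model of acetonitrile at B3LYP-D3(BJ)/def2-SVP, in electronic energy, raises the barrier, counted from the separated molecules, by 2.0 kcal/mol, and going from the gas phase to the SMD (solvation model based on density) continuum model of acetonitrile at B3LYP-D3(BJ)/def2-SVP, in electronic energy, raises the barrier, counted from the separated molecules, by 1.9 kcal/mol. The second solvent on our board gets the same treatment. Going from the gas phase to a conductor-like polarizable continuum model of toluene at B3LYP-D3(BJ)/def2-SVP, in electronic energy, raises the barrier, counted from the separated molecules, by 1.2 kcal/mol, and going from the gas phase to the SMD (solvation model based on density) continuum model of toluene at B3LYP-D3(BJ)/def2-SVP, in electronic energy, raises the barrier, counted from the separated molecules, by 1.2 kcal/mol.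

Where does the step lead? The step closes with a -65.6 kcal/mol reaction energy in electronic energy between the minima at the two ends of the path at ωB97M-V/def2-TZVP//B3LYP-D3(BJ)/def2-SVP in the gas phase. The geometry's own method has a -69.4 kcal/mol reaction energy in electronic energy between the minima at the two ends of the path at B3LYP-D3(BJ)/def2-SVP in the gas phase. We also write down a -69.7 kcal/mol reaction energy in electronic energy between the separate, relaxed molecules of the two sides at ωB97M-V/def2-TZVP//B3LYP-D3(BJ)/def2-SVP in the gas phase. The blind forecast of -58.0 kcal/mol for the reaction energy in electronic energy between the separate, relaxed molecules of the two sides at ωB97M-V/def2-TZVP//B3LYP-D3(BJ)/def2-SVP in the gas phase lies 11.7 kcal/mol over the calculated value.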